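With `O=C(c1ccc(cc1)Cl)c1c(nc(NC[CH:6]=[CH2:7])s1)N.C1CCCC(C1)[C:1]#[N+:5][O-:8]>>c1(c(N)nc(NC[C@@H:6]2[O:8][N:5]=[C:1]([CH2:7]2)C2CCCCC2)s1)C(c1ccc(Cl)cc1)=O` on the board, the forecaster thought at once that the new bonds should form in one step, with no intermediate between the two sides. Read left to right, the step is a cycloaddition of a nitrile oxide to a terminal alkene. The forecaster was given the drawings, the changing bonds, the method and the questions, and no number. Reading the drawing ourselves, we mark that C7-C1 forms and C6-O8 forms. The product carries a new five-membered ring with one oxygen and one nitrogen in it.

Let us follow the forecaster on the height of the barrier. The forecaster reasoned that the reacting unit should behave as an unactivated, monosubstituted alkene. It reasoned that the aminothiazole and its aroyl group should have little electronic influence on the reacting pi bond, with a methylene and an amino nitrogen between them. The forecaster judged the alkyl group on the nitrile oxide to be electronically modest, and it thought the cyclohexyl ring should add only slight hindrance at C1. The forecaster reasoned that bending the linear nitrile oxide should be the main cost. It then argued that dispersion contact between the cyclohexyl ring and the substrate should stabilize the transition state against the separate molecules. It expected some further help from a possible attraction of the nitrile oxide oxygen to the amino hydrogens. The forecaster concluded that an electronic energy, with no entropy penalty, should show all this as a noticeably smaller barrier.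

Now the geometry, as the forecaster pictured it. It thought the step strongly exothermic, so the transition state should come early and the new bonds should stay long. It expected the bond to the unhindered terminal carbon, C7-C1, to be the more advanced one. It reasoned that C6 should be more hindered and that oxygen bonding should develop later, so it expected C6-O8 to stay longer.

Let us turn to the calculation and take things one at a time. Both energies and geometries were obtained with OrbMol v2, which is a neural network potential. The potential was trained to match ωB97M-V/def2-TZVPD. A small network taught on related steps at the potential's target DFT level corrected geometries and energies alike. Counting starts at the isolated molecules, with gas-phase electronic energy. The climb to the transition state comes out as a barrier of 4.8 kcal/mol. The blind guess of 9.0 kcal/mol for the barrier was 4.2 kcal/mol too high. Between the two sides of the drawing we write down a reaction energy of -56.3 kcal/mol, between the separated, relaxed molecules of the two sides. The path began from a single starting conformer.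

Next we look inside the saddle point. Charges and Wiberg bond orders were taken from GFN2-xTB. For the new bonds we read a C7-C1 bond order of 0.28 at the transition state and a C6-O8 bond order of 0.19. For the bonds that give up order, the same structure has a C7-C6 bond order of 1.69, a C1-N5 bond order of 2.12 and an N5-O8 bond order of 1.34. What about the charge on each partner? The substrate has given up electron density at the saddle point, and the cyclohexyl nitrile oxide has taken up electron density at the saddle point.

Now the distances, one new bond at a time. For reference, we put up C7-C1 at 1.50 Å at the path's product end and C6-O8 at 1.45 Å at the path's product end. The computed saddle point has C7-C1 at 2.13 Å. The guess of 2.23 Å for C7-C1 came out 0.10 Å too long. For the carbon-oxygen bond, the same structure has C6-O8 at 2.33 Å in the transition state. The guess of 2.40 Å for C6-O8 turned out 0.07 Å too long. A hydrogen bond that is not drawn joins a hydrogen on nitrogen of the substrate to O8 at the start and at the saddle point.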